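Question: which bonds have to be made and broken in `Fc1ccccc1[C:2]([CH:7]=[CH2:3])=[N+:8]=[N-:5]>>Fc1ccccc1[C:2]1=[CH:7][CH2:3][N:5]=[N:8]1`, and what sits at the reacting atoms?

C3-N5 has to be made, and no bond has to be broken outright. As drawn, from left to right, this step is a 1,5-electrocyclisation of a vinyldiazo compound to a 3H-pyrazole. On the left stands an open-chain molecule, neutral overall, whose diazo carbon C2 bears a vinyl group and an ortho-fluorophenyl group. Its diazo unit runs from C2 through N8 to N5, with a formal positive charge on N8 and a formal negative charge on N5. Its vinyl group runs from C2 through C7 to C3. On the right stands a neutral ring compound with no formal charges. The ring has five members, two of them adjacent nitrogens. C3-C7 drops to a single bond. C7-C2 rises to a double bond. The double bond from C2 to the inner nitrogen N8 is drawn as a single bond on the right. At the new bond, C3 is a methylene end bearing two hydrogens, and N5 bears no substituent. C7 bears one hydrogen, and the ortho-fluorophenyl group on C2 is the only substituent on the ring.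

Each reaction energy is taken between the reactant and the product, each at its lowest located minimum; the geometries come from B3LYP-D3(BJ)/def2-SVP and stay the same at both levels; all energies are electronic energies in the gas phase. From B3LYP/def2-SVP to B3LYP-D3(BJ)/def2-SVP this step's reaction energy goes from -10.8 kcal/mol to -10.6 kcal/mol; the shift is +0.2 kcal/mol. Over 97 counted steps of this class, the median shift is +0.4 kcal/mol, with eight of ten between 0.0 kcal/mol and +0.7 kcal/mol; this step is among those counted and lies inside that span. For a further step of this class, its reaction energy at B3LYP/def2-SVP plus 0.4 kcal/mol stands for the one at B3LYP-D3(BJ)/def2-SVP; the margin is 0.4 kcal/mol, as far as that span reaches from the median; what the margin covers is the shift's spread among the counted steps, not the error of either level. For this step the rule yields -10.8 kcal/mol plus 0.4 kcal/mol, that is -10.4 kcal/mol, against -10.6 kcal/mol at B3LYP-D3(BJ)/def2-SVP, a gap of 0.2 kcal/mol, inside the margin.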